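Let us stand at the reactant end of the path, with the two molecules drawn side by side on the board. On the left we have `[BH3-:1][NH3+:7]`: boron B1 and nitrogen N7 are joined by a single bond, boron carries three hydrogens and a formal negative charge, and nitrogen carries three hydrogens and a formal positive charge. Of these six hydrogens, we follow two: H1 on B1 and H7 on N7. On the right we have `COC(C[CH:9]=[O:8])OC`: a chain with the carbonyl group at one end, C9 doubly bonded to O8, and at the other end a carbon bearing two methoxy groups, with a methylene between the two.

Now we read the other side of the arrow. There we find `[BH2:1][NH2:7]` and `COC(C[CH2:9][OH:8])OC`: the former H1 stands on C9 and the former H7 stands on O8. The two methoxy groups and the methylene appear unchanged in both drawings. Reading across the arrow, H1-C9 is a new bond and H7-O8 is a new bond. B1-H1 breaks, and H7-N7 breaks. C9-O8 drops to a single bond.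

As drawn, from left to right, this step is a transfer of two hydrogens from an amine borane to a carbonyl group.

That leaves us with open questions. Where along the path does the transition state lie? How high is it? How far has each bond come there? And do the bonds change together, or one after the other?

One convention goes on the board for all our energies: barriers are counted from the complex of the two partners; unless something else is named they are given in electronic energy, in the gas phase, at B3LYP-D3(BJ)/def2-SVP. And one goes up for the bonds: bond orders are Wiberg bond orders in the IAO basis.

We start with the position on the path. The transition state lies at 45% of the stretch of the path in which the bonds change, and judged by how far the bond changes have come, the transition state is central. At that saddle point we look at the four bonds to H1 and H7. 45% into the stretch of the path in which the bonds change, the electronic energy at B3LYP-D3(BJ)/def2-SVP in the gas phase stands at 11.1 kcal/mol above the complex of the two partners; H7-O8 is 1.37 Å long (bond order 0.29), H1-C9 is 1.36 Å long (0.46), H7-N7 is 1.15 Å long (0.60), B1-H1 is 1.39 Å long (0.48). The climb comes out as a barrier in electronic energy above the complex of the two partners at B3LYP-D3(BJ)/def2-SVP in the gas phase that comes to 11.1 kcal/mol. Beside it we write a barrier in electronic energy above the complex of the two partners at ωB97M-V/def2-TZVP//B3LYP-D3(BJ)/def2-SVP in the gas phase that comes to 14.9 kcal/mol.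

Which bonds have come how far at this point? We begin with the hydrogen that boron gives up. B1-H1 and H1-C9 are about equally far along at the transition state. Set against the bonds of the other hydrogen, B1-H1 is further along than H7-O8 at the transition state, and at the transition state, H7-N7 is less advanced than B1-H1. Turning to H7 alone, at the transition state, H7-O8 and H7-N7 are about equally far along.

What about the sequence we asked about? Along the path the bonds change in one stage. Where does each bond stand along the path? For H1 we mark two places on the board: B1-H1 is half changed at 45% of the stretch of the path in which the bonds change, and H1-C9 is half changed at 46% of that stretch. For H7 we mark the other pair: H7-N7 is half changed at 51% of that stretch, and H7-O8 is half changed at 51% of that stretch.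

We now walk on toward the product end of the path, and two questions go with us. How firmly do O8 and C9 hold their new hydrogens, and what do N7 and B1 keep of them? We keep the same four bonds in view: 76% into the stretch of the path in which the bonds change, the electronic energy at B3LYP-D3(BJ)/def2-SVP in the gas phase stands at 4.3 kcal/mol below the complex of the two partners; H7-O8 is 0.99 Å long (bond order 0.74), H1-C9 is 1.12 Å long (0.82), H7-N7 is 1.66 Å long (0.14), B1-H1 is 1.71 Å long (0.12). At 76% of that stretch the path is not yet at its end: the energy there lies 13.4 kcal/mol above the minimum at the product end of the path. The calculation gives a reaction energy in electronic energy between the minima at the two ends of the path at B3LYP-D3(BJ)/def2-SVP in the gas phase that comes to -17.7 kcal/mol.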